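`[CH:1]#[N+:3][CH2-:2].COc1cccc([C:6]#[C:7]C)c1`

Let us start at the board with what sits where. In the dipole, C1 carries one hydrogen and a triple bond to N3, N3 bears the formal positive charge, and C2 is a bare methylene end with the formal negative charge. In the alkyne, C6 carries an aryl ring with a methoxy group in the meta position, and C7 carries a methyl group. We write the step as `[CH:1]#[N+:3][CH2-:2].COc1cccc([C:6]#[C:7]C)c1>>COc1cccc([C:6]2=[C:7](C)[CH2:2][N:3]=[CH:1]2)c1`. The step drawn here, read from left to right, is a 1,3-dipolar cycloaddition of a nitrile ylide to an alkyne. Two bonds form, C1-C6 and C2-C7. The product holds a five-membered ring with one nitrogen in it.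

What should the climb cost? From these structures the forecaster reasoned that a ylide with a bare methylene end should be among the most reactive dipoles. The forecaster expected the methyl group on C7 to make the approach of C2 harder. It reasoned that the internal alkyne should need a somewhat larger barrier than an unsubstituted one. The forecaster argued that trading pi bonds for two strong new carbon-carbon bonds should favour the product side. It reasoned that the loss of the charge-separated ylide would add to that gain.

Now we need a convention for the numbers on the board: unless something else is named, an energy here is an electronic energy at ωB97M-V/def2-TZVP on geometries from B3LYP-D3(BJ)/def2-SVP in the gas phase, and a barrier is counted from the separated molecules. The calculation finds a barrier in electronic energy above the separated molecules at ωB97M-V/def2-TZVP//B3LYP-D3(BJ)/def2-SVP in the gas phase that comes to 12.0 kcal/mol. On the climb itself, the blind forecast of 10.0 kcal/mol for the barrier in electronic energy above the separated molecules at ωB97M-V/def2-TZVP//B3LYP-D3(BJ)/def2-SVP in the gas phase was 2.0 kcal/mol too low, which counts as a hit.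

Next we ask from where we count, and the minimum at the reactant end of the path offers a barrier in electronic energy above the complex of the two partners at ωB97M-V/def2-TZVP//B3LYP-D3(BJ)/def2-SVP in the gas phase that comes to 17.3 kcal/mol. Counted from the complex of the two partners the barrier in electronic energy at B3LYP-D3(BJ)/def2-SVP in the gas phase is 6.7 kcal/mol higher than counted from the separated molecules. Keep basis-set superposition in mind: with a double-zeta basis, partners that sit close use each other's basis functions, so the complex and the saddle point both come out a few kcal/mol too low relative to the separated molecules.

Now we hold the structures fixed and change the method. With the saddle point and the minima on both sides kept as optimised at B3LYP-D3(BJ)/def2-SVP, the barrier in electronic energy above the separated molecules in the gas phase comes to 10.0 kcal/mol at B3LYP-D3(BJ)/def2-SVP, 8.9 kcal/mol at PBE0-D3(BJ)/def2-SVP, 12.3 kcal/mol at ωB97X-D/6-311+G(d,p), 12.2 kcal/mol at ωB97X-D/def2-SVP and 12.0 kcal/mol at ωB97M-V/def2-TZVP. Going from B3LYP-D3(BJ)/def2-SVP to ωB97X-D/6-311+G(d,p)//B3LYP-D3(BJ)/def2-SVP, in electronic energy in the gas phase, raises the barrier, counted from the separated molecules, by 2.3 kcal/mol. Likewise, going from B3LYP-D3(BJ)/def2-SVP to ωB97X-D/def2-SVP//B3LYP-D3(BJ)/def2-SVP, in electronic energy in the gas phase, raises the barrier, counted from the separated molecules, by 2.2 kcal/mol.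

Last come the continuum media. Going from the gas phase to a conductor-like polarizable continuum model of toluene at B3LYP-D3(BJ)/def2-SVP, in electronic energy, moves the barrier, counted from the separated molecules, by 1.0 kcal/mol, which counts as about the same, and going from the gas phase to the SMD (solvation model based on density) continuum model of toluene at B3LYP-D3(BJ)/def2-SVP, in electronic energy, raises the barrier, counted from the separated molecules, by 1.2 kcal/mol. Going from the gas phase to a conductor-like polarizable continuum model of acetonitrile at B3LYP-D3(BJ)/def2-SVP, in electronic energy, raises the barrier, counted from the separated molecules, by 1.8 kcal/mol, and going from the gas phase to the SMD (solvation model based on density) continuum model of acetonitrile at B3LYP-D3(BJ)/def2-SVP, in electronic energy, raises the barrier, counted from the separated molecules, by 1.6 kcal/mol.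

That leaves the place where the step leads. The path ends in a reaction energy in electronic energy between the minima at the two ends of the path at ωB97M-V/def2-TZVP//B3LYP-D3(BJ)/def2-SVP in the gas phase that comes to -88.1 kcal/mol. The board also takes a reaction energy in electronic energy between the minima at the two ends of the path at B3LYP-D3(BJ)/def2-SVP in the gas phase that comes to -82.6 kcal/mol. We then have a reaction energy in electronic energy between the separate, relaxed molecules of the two sides at ωB97M-V/def2-TZVP//B3LYP-D3(BJ)/def2-SVP in the gas phase that comes to -93.4 kcal/mol. The blind forecast of -65.0 kcal/mol for the reaction energy in electronic energy between the separate, relaxed molecules of the two sides at ωB97M-V/def2-TZVP//B3LYP-D3(BJ)/def2-SVP in the gas phase was 28.4 kcal/mol too high.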